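`C[C@@H:1]1[O:6][C:7](=O)[CH2:9][CH:5]=[C:3]1c1ccc(Br)cc1`

The reactant is a six-membered ring of C1, O6, C7, C9, C5 and C3. C1 carries a methyl group and a hydrogen, is bonded to the ring oxygen O6, and has C3 as its carbon neighbour. C3 bears an aryl group with a bromine on it and is drawn double-bonded to C5. C7 is the carbonyl carbon of the ester group, held between O6 and the methylene carbon C9. The step as drawn is `C[C@@H:1]1[O:6][C:7](=O)[CH2:9][CH:5]=[C:3]1c1ccc(Br)cc1>>C/[CH:1]=[C:3](/c1ccc(Br)cc1)[CH:5]=[CH2:9].O=[C:7]=[O:6]`. The step drawn here, read from left to right, is a retro-hetero-Diels-Alder loss of carbon dioxide from a 3,6-dihydro-2-pyranone to a diene.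

Two bonds must break: C9-C7 breaks, and C1-O6 breaks. In the same step, O6-C7 rises to a double bond, C9-C5 rises to a double bond, C3-C1 rises to a double bond, and C5-C3 drops to a single bond. The saddle point and the minima on both sides were optimised at B3LYP-D3(BJ)/def2-SVP in the gas phase, and every other level named below is a single point on those geometries. How high does this saddle point stand at each level, and how far do the levels differ? Energies are given in electronic energy at B3LYP-D3(BJ)/def2-SVP in the gas phase, unless something else is named, and a barrier is counted from the reactant at its lowest located minimum.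

The geometry's own level yields a barrier of 44.7 kcal/mol in electronic energy above the reactant at its lowest located minimum at B3LYP-D3(BJ)/def2-SVP in the gas phase. With the basis set changed alone, the calculation returns a barrier of 43.9 kcal/mol in electronic energy above the reactant at its lowest located minimum at B3LYP-D3(BJ)/6-31G(d)//B3LYP-D3(BJ)/def2-SVP in the gas phase. A further single point brings a barrier of 47.8 kcal/mol in electronic energy above the reactant at its lowest located minimum at PBE0-D3(BJ)/def2-TZVP//B3LYP-D3(BJ)/def2-SVP in the gas phase. Next stands a barrier of 51.6 kcal/mol in electronic energy above the reactant at its lowest located minimum at M06-2X/def2-TZVP//B3LYP-D3(BJ)/def2-SVP in the gas phase. Then comes a barrier of 49.5 kcal/mol in electronic energy above the reactant at its lowest located minimum at ωB97X-D/def2-TZVP//B3LYP-D3(BJ)/def2-SVP in the gas phase, and the remaining single point gives a barrier of 50.6 kcal/mol in electronic energy above the reactant at its lowest located minimum at ωB97M-V/def2-TZVP//B3LYP-D3(BJ)/def2-SVP in the gas phase.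

What of the two ends of the path, the reactant on one side and the diene with carbon dioxide on the other? The geometry's own level yields a reaction energy in electronic energy between the separate, relaxed molecules of the two sides at B3LYP-D3(BJ)/def2-SVP in the gas phase that comes to 5.3 kcal/mol. The single points in the same sequence return a reaction energy in electronic energy between the separate, relaxed molecules of the two sides at B3LYP-D3(BJ)/6-31G(d)//B3LYP-D3(BJ)/def2-SVP in the gas phase that comes to 6.2 kcal/mol and a reaction energy in electronic energy between the separate, relaxed molecules of the two sides at PBE0-D3(BJ)/def2-TZVP//B3LYP-D3(BJ)/def2-SVP in the gas phase that comes to 7.2 kcal/mol. Next stands a reaction energy in electronic energy between the separate, relaxed molecules of the two sides at M06-2X/def2-TZVP//B3LYP-D3(BJ)/def2-SVP in the gas phase that comes to 4.5 kcal/mol. Then come a reaction energy in electronic energy between the separate, relaxed molecules of the two sides at ωB97X-D/def2-TZVP//B3LYP-D3(BJ)/def2-SVP in the gas phase that comes to 2.9 kcal/mol and a reaction energy in electronic energy between the separate, relaxed molecules of the two sides at ωB97M-V/def2-TZVP//B3LYP-D3(BJ)/def2-SVP in the gas phase that comes to 5.0 kcal/mol.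

How far does each single point stand from the geometry's own level at the saddle point? In electronic energy in the gas phase, the change from B3LYP-D3(BJ)/def2-SVP to B3LYP-D3(BJ)/6-31G(d)//B3LYP-D3(BJ)/def2-SVP moves the barrier, counted from the reactant at its lowest located minimum, by 0.8 kcal/mol, which counts as about the same. For the next level, in electronic energy in the gas phase, the change from B3LYP-D3(BJ)/def2-SVP to PBE0-D3(BJ)/def2-TZVP//B3LYP-D3(BJ)/def2-SVP raises the barrier, counted from the reactant at its lowest located minimum, by 3.0 kcal/mol. Then, in electronic energy in the gas phase, the change from B3LYP-D3(BJ)/def2-SVP to M06-2X/def2-TZVP//B3LYP-D3(BJ)/def2-SVP raises the barrier, counted from the reactant at its lowest located minimum, by 6.9 kcal/mol. In the following case, in electronic energy in the gas phase, the change from B3LYP-D3(BJ)/def2-SVP to ωB97X-D/def2-TZVP//B3LYP-D3(BJ)/def2-SVP raises the barrier, counted from the reactant at its lowest located minimum, by 4.8 kcal/mol. Finally, in electronic energy in the gas phase, the change from B3LYP-D3(BJ)/def2-SVP to ωB97M-V/def2-TZVP//B3LYP-D3(BJ)/def2-SVP raises the barrier, counted from the reactant at its lowest located minimum, by 5.9 kcal/mol.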